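`[H]/N=[C:7](/C)[NH2:8]` and `C/[N:9]=[N:4]/N` are the two starting molecules of the first reaction, and `C/[CH:12]=[C:3](/O)[C:11](=[O:10])[CH:5](O)O` is the single starting molecule of the second reaction.

In the amidine, C7 carries three groups: a methyl group, an imine nitrogen with its hydrogen, and the amino nitrogen N8. Both nitrogens of the molecule sit on that one carbon. The triazene is a row of three nitrogens. N9 bears a methyl group and is doubly bonded to N4, and N4 bears an amino group at the end of the row. Its one carbon is that methyl group, so the whole backbone of the molecule is nitrogen.

The molecule of the second reaction is a chain of five carbons. It runs from a methyl group through C12 and C3 to C11 and ends at C5. C12 is doubly bonded to C3, and the hydroxyl group on C3 marks that double bond as an enol. C11 is a ketone carbon, doubly bonded to O10, and it stands between C3 and C5. C5 bears one hydrogen and two hydroxyl groups. Three neighbouring carbons, C3, C11 and C5, hold all four oxygens of the molecule.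

The first reaction ends in one molecule, `[H]/N=[C:7](/C)[N:4](N)[N:9](C)[NH2:8]`. On the way, N4-C7 forms and N9-N8 forms, C7-N8 breaks, and N4-N9 drops to a single bond. C7 thus trades N8 for N4, while its methyl group and its imine nitrogen stay in place. N8 leaves carbon altogether and ends on N9, which now carries its methyl group, N4 and N8. New at the end is a row of four nitrogens: N8, N9, N4 and the amino group that N4 already had, joined by three single bonds. The nitrogen-nitrogen double bond of the triazene is gone. At the transition state the reacting atoms form a ring of four atoms: C7 is joined to N8, N8 to N9, N9 to N4, and N4 to C7.

The second reaction ends in `C[CH:12]([C:3](O)=[C:11]=[O:10])[CH:5](O)O`, an isomer of its starting molecule. Here C5-C12 forms and C5-C11 breaks: C5, with its hydrogen and its two hydroxyl groups, moves from C11 to C12. C11-C3 rises to a double bond, and C3-C12 drops to a single bond. New at the end is a ketene: C11 stands between C3 and O10, doubly bonded to each, and has no further neighbour. C12 has become a branch point that carries the methyl group, a hydrogen, C5 and C3. The hydroxyl group stays on C3. The straight chain of the start is now branched. At the transition state four of the five labelled atoms form a ring, C5, C11, C3 and C12, and O10 lies outside it.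

Side by side, the drawings share a shape of change. In each reaction the reacting atoms close a ring of four, and one atom of that ring shifts from one of its ring neighbours to the other. Each reaction ends in one molecule, and neither drawing carries a formal charge. The atoms in the rings differ: the first reaction's ring holds three nitrogens and one carbon, the second reaction's four carbons. The first reaction makes a carbon-nitrogen bond and a nitrogen-nitrogen bond, and the second reaction makes a carbon-carbon bond and gives one up. The end products differ too, a nitrogen row in one and a ketene in the other. Two counts round off the comparison: the first reaction starts from two molecules, the second reaction from one; in neither is a hydrogen among the atoms whose bonds form or break.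

All barriers here stand at ωB97M-V/def2-TZVP on geometries from B3LYP-D3(BJ)/def2-SVP in the gas phase; the first reaction's barriers are counted from the separated molecules, the second's from the minimum at the reactant end of the path. Zero-point and thermal terms come from a frequency calculation at B3LYP-D3(BJ)/def2-SVP, at 298.15 K.

From electronic energy to free energy, the first reaction's barrier in kcal/mol reads 82.7 (electronic energy), 83.5 (zero-point energy added), 82.5 (enthalpy), 96.5 (free energy, harmonic, 1 atm), 94.6 (free energy, low modes after Grimme, 1 M).

The barrier of the second reaction, kind by kind, in kcal/mol: 91.9 (electronic energy), 89.0 (with zero-point energy), 89.1 (enthalpy), 88.9 (free energy, harmonic, 1 atm), 89.0 (free energy, low modes after Grimme, 1 M).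

From 1 atm to 1 M: the first reaction's free-energy barrier, in which two molecules become one saddle point, falls by 1.9 kcal/mol at 298.15 K (RT ln 24.46); the second reaction's, in which one species goes in, stays as it is. The low modes' treatment after Grimme moves the first reaction's barrier by about +0.1 and the second's by about +0.1 kcal/mol in the last step, apart from the standard state.

Put the two four-atom rings side by side, and with zero-point energy the second reaction's barrier changes by -2.9 and the first reaction's by +0.8 kcal/mol: the lower step, by 3.7 kcal/mol, is the second reaction's.

Between the pair that joins and the one molecule that rearranges, the calculation finds that the second reaction's barrier is the higher by 9.2 kcal/mol in electronic energy and the lower by 5.6 kcal/mol in free energy (low modes after Grimme, 1 M): the two have changed places.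

The first reaction ties two molecules into one nitrogen-rich chain, and the second reaction moves one carbon along a single skeleton. Step by step, the first reaction's barrier less the second's changes by +3.7 with zero-point energy, by -1.1 on the way to enthalpy, by +14.2 on the way to free energy and by -2.0 kcal/mol in the last step: together +14.8 kcal/mol, from -9.2 kcal/mol in electronic energy to +5.6 kcal/mol in free energy (low modes after Grimme, 1 M); a plus raises the first reaction's barrier against the second's. No other step moves the gap as far as the step to free energy does; the step to free energy and the last step pull against each other.

Return now to the triazene meeting the amidine in the first reaction and the carbon chain shifting within itself in the second reaction: from enthalpy to free energy (harmonic, 1 atm) the first reaction's barrier shifts by +14.0 and the second reaction's by -0.2 kcal/mol; 14.2 kcal/mol lies between the two steps, and the higher one is the first reaction's.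

At its saddle point, the pair of the first reaction is one structure. The first reaction: translation +10.8, rotation +5.7, vibrations -2.5 kcal/mol: together the step of +14.0 kcal/mol from enthalpy to free energy (harmonic, 1 atm).

The single molecule of the second reaction is one structure at its saddle point as well. Of the second reaction's step of -0.2 kcal/mol from enthalpy to free energy (harmonic, 1 atm), translation gives 0.0, rotation 0.0, the vibrations -0.2 kcal/mol.

Set the pair and the single molecule next to each other, and of the two steps from enthalpy to free energy, the motion of whole molecules (translation and rotation) gives +16.5 in the first reaction and 0.0 kcal/mol in the second reaction: in the first reaction the vibrations give back a part of what the lost motion costs.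

For the two reactions drawn at the start, the step from enthalpy to free energy is the higher for the reaction from two molecules, as in 100 of 100 pairs of this kind. Where two molecules must meet, the saddle point has less freedom of motion than the separate molecules; the entropy lost, times the temperature, adds to the free-energy barrier.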